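`C[N+:6](C)([O-:1])[CH2:2][C:7]#[C:4]c1ccc(C#N)cc1>>C[N:6](C)[O:1][C:4](c1ccc(C#N)cc1)=[C:7]=[CH2:2]`

`C[N+:6](C)([O-:1])[CH2:2][C:7]#[C:4]c1ccccc1>>C[N:6](C)[O:1][C:4](c1ccccc1)=[C:7]=[CH2:2]`

As drawn, from left to right, either reaction is a [2,3] shift of propargylamine N-oxides to O-allenyl hydroxylamines.

The one change between the two structures: the 4-cyanophenyl member has a cyano group on its aryl ring, para to the ring carbon bonded to C4, and the phenyl member has a hydrogen at that ring position. Everything else in the drawings is identical, so the atom labels carry over from one member to the other.

What each reactant is, for my own reference: an amine oxide. N6 bears two methyl groups, O1 and the methylene carbon C2, with a formal positive charge on N6 and a formal negative charge on O1. C2 is bonded to C7, and C7 is triple-bonded to C4, the alkyne carbon that holds the aryl ring.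

Bond changes, the same in both members: C4-O1 forms and C2-N6 breaks. C7-C2 rises to a double bond. C4-C7 is triple in the reactant and double in the product. The nitrogen-oxygen bond stays in place, and both formal charges are gone from the product.

Location of the change: C4 gains a bond, which puts the aryl ring directly on a reacting atom. The cyano group is further off, at the opposite end of that ring.

Products: each is an allene running from the terminal methylene C2 through C7 to C4. C4 holds the aryl ring and O1, and O1 remains bonded to N6, now a neutral dimethylamino nitrogen.

A gap is called only where it is larger than 1.0 kcal/mol; each structure is the one optimised at B3LYP-D3(BJ)/def2-SVP, whatever the level of its energy; all barriers here are electronic energies in the gas phase; for either member a barrier is the height above the reactant at its lowest located minimum.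

At B3LYP-D3(BJ)/def2-SVP the calculation gives 11.2 kcal/mol for the 4-cyanophenyl member and 13.2 kcal/mol for the phenyl member: the two lie 2.0 kcal/mol apart, and the 4-cyanophenyl member has the lower barrier.

At B3LYP-D3(BJ)/def2-TZVP, the 4-cyanophenyl member has a barrier of 14.6 kcal/mol and the phenyl member one of 16.9 kcal/mol; the gap is 2.3 kcal/mol, and the lower barrier is the 4-cyanophenyl member's.

From B3LYP-D3(BJ)/def2-SVP to B3LYP-D3(BJ)/def2-TZVP the 4-cyanophenyl member's barrier moves by +3.4 kcal/mol and the phenyl member's by +3.7 kcal/mol; the phenyl member's barrier less the 4-cyanophenyl member's makes a gap of +2.0 kcal/mol before the change and of +2.3 kcal/mol after, a move of 0.3 kcal/mol.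

Among 46 counted pairs that 36 reactions of the class form, 1.7 kcal/mol is the median size of a barrier's move and 0.1 kcal/mol that of a gap's; eight of ten gaps move by 0.3 kcal/mol or less; of the 18 pairs whose gap is called at B3LYP-D3(BJ)/def2-SVP, the order at B3LYP-D3(BJ)/def2-TZVP is the same in 14, the reverse in none and too close to call in 4; this pair is one of those counted.

Where a further pair of the class comes in, take the gap at B3LYP-D3(BJ)/def2-SVP as the estimate of the gap at B3LYP-D3(BJ)/def2-TZVP, usually to within 0.3 kcal/mol; a single barrier is another matter: its median move, 1.7 kcal/mol, is at least twice the gap's, 0.1 kcal/mol; what is counted is what the change of level does to a pair's gap, not the error of either level.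

The gap of this pair moves by 0.3 kcal/mol, which lies within the 0.3 kcal/mol that covers eight cases of ten; and the order stands: the lower barrier is the 4-cyanophenyl member's at B3LYP-D3(BJ)/def2-SVP and at B3LYP-D3(BJ)/def2-TZVP.

How often such an estimate holds was counted on some computed cases of the class; for further cases it may hold less often.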